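`c1ccc([C:6]([CH:4]=[C:8]=[O:10])=[O:2])cc1.COC(=O)[CH:1]=[O:7]`

Two things stay the same in both reactions: the molecule `c1ccc([C:6]([CH:4]=[C:8]=[O:10])=[O:2])cc1` and the job done on it. That molecule meets a carbonyl compound with a hydrogen on C1 and a double bond from C1 to O7. The methoxycarbonyl member runs `c1ccc([C:6]([CH:4]=[C:8]=[O:10])=[O:2])cc1.COC(=O)[CH:1]=[O:7]>>COC(=O)[C@H:1]1[O:2][C:6](c2ccccc2)=[CH:4][C:8](=[O:10])[O:7]1`, and the cyclopropyl member runs `c1ccc([C:6]([CH:4]=[C:8]=[O:10])=[O:2])cc1.C1CC1[CH:1]=[O:7]>>c1ccc([C:6]2=[CH:4][C:8](=[O:10])[O:7][C@H:1](C3CC3)[O:2]2)cc1`. In each, O2-C1 and C8-O7 are the two new bonds, and they close a ring through C1, O2, C6, C4, C8 and O7. C6-C4 rises to a double bond, while O2-C6, C4-C8 and C1-O7 each drop to a single bond.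

What differs is one group on C1: a methoxycarbonyl group in `COC(=O)[CH:1]=[O:7]`, a cyclopropyl group in `[O:7]=[CH:1]C1CC1`. C1 gains a bond, O2-C1, and the group sits directly on that atom. O7, the neighbour of C1, gains the other bond, C8-O7. Does the group touch the barrier at all? If it does, does it touch O2-C1, the bond at its own atom, or C8-O7, one atom away, or both alike? Nothing can be said on these questions until the numbers are in.

The energies need a stated convention: barriers are counted from the separated molecules; unless something else is named they are given in electronic energy, in the gas phase, at ωB97M-V/def2-TZVP//B3LYP-D3(BJ)/def2-SVP. In the calculation, going from the methoxycarbonyl member to the cyclopropyl member lowers the barrier in electronic energy above the separated molecules at ωB97M-V/def2-TZVP//B3LYP-D3(BJ)/def2-SVP in the gas phase by 1.5 kcal/mol, from 4.5 kcal/mol to 3.0 kcal/mol.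

What has to be known next is how each new bond stands at the transition state, and that needs a measure: by bond order is meant the Wiberg bond order in the IAO basis, at B3LYP-D3(BJ)/def2-SVP. The group sits on C1. The bond to ask about now is O2-C1. How far has it come in each member? The share of its change in bond order that O2-C1 has made at the transition state of the methoxycarbonyl member, 21%, is larger than that at the transition state of the cyclopropyl member, 10%. And what of C8-O7, the bond one atom away? For this bond, C8-O7 has covered 21% of the way to its product bond order at the transition state of the methoxycarbonyl member, and C8-O7 has covered 26% of the way to its product bond order at the transition state of the cyclopropyl member. Which bond stands further along within each member? At the transition state of the methoxycarbonyl member, O2-C1 and C8-O7 are about equally far along, while at the transition state of the cyclopropyl member, C8-O7 is further along than O2-C1. How evenly do the two bonds change? The synchronicity at the transition state of the cyclopropyl member, 0.54, is smaller than that at the transition state of the methoxycarbonyl member, 0.99. Do the averages of the two forming bonds set the members apart? The mean share of their change in bond order that the two forming bonds have made at the transition state of the methoxycarbonyl member, 21%, and that at the transition state of the cyclopropyl member, 18%, are about the same. The place of the saddle point on the path needs checking too: the transition state is early in both members.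

Where does each step end? The products are `COC(=O)[C@@H]1OC(=O)C=C(c2ccccc2)O1` and `O=C1C=C(c2ccccc2)O[C@@H](C2CC2)O1`, and the reaction energy in electronic energy between the separate, relaxed molecules of the two sides at ωB97M-V/def2-TZVP//B3LYP-D3(BJ)/def2-SVP in the gas phase for the methoxycarbonyl member, -33.5 kcal/mol, is lower than that for the cyclopropyl member, -29.9 kcal/mol. A sceptic also asks how far the barriers hang on the method used for the geometries. The barrier in electronic energy above the separated molecules at B3LYP-D3(BJ)/def2-SVP in the gas phase for the methoxycarbonyl member, -1.8 kcal/mol, and that for the cyclopropyl member, -2.0 kcal/mol, are about the same.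

Does the share of O2-C1 go along with the barrier here?

In this pair the lower barrier in electronic energy above the separated molecules at ωB97M-V/def2-TZVP//B3LYP-D3(BJ)/def2-SVP in the gas phase goes with the smaller share of its change in bond order that O2-C1 has made at the transition state.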